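What changes in the bonds of `N#C[C:5]#[N+:6][O-:8].COC(=O)[C:2]#[C:7]C(F)(F)F>>COC(=O)[c:2]1[c:5](C#N)[n:6][o:8][c:7]1C(F)(F)F`, and how high is the barrier of this step?

Two bonds have to be made, C5-C2 and O8-C7, and no bond has to break outright. C5-N6 is a triple bond in the reactant and a bond of the new ring in the product. C2-C7 is the triple bond of the alkyne and likewise ends as a ring bond. N6-O8 joins the same two atoms on both sides of the arrow and stands in the ring of the product.

The left-hand reactant is a nitrile oxide: a chain of C5, N6 and O8 in which N6 bears the formal positive charge and O8 the formal negative charge, with a cyano group on C5. The right-hand reactant is an alkyne whose two carbons carry different groups: C2 bears the methyl ester group and C7 the trifluoromethyl group. The two ends of the chain, C5 and O8, are the atoms that take up the new bonds, and the two alkyne carbons receive them: C5 joins C2, and O8 joins C7. The formal charges are gone in the product, an isoxazole. Its ring, read round from C2, runs through C5, N6, O8 and C7 and back to C2, five atoms in all. Each substituent stays on the carbon that carried it: the cyano group on C5, the ester group on C2, the trifluoromethyl group on C7. C2 therefore stands between C5 and C7, while C7 has O8 as its ring neighbour and C5 has N6.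

At the saddle point the reacting atoms form a ring of five atoms. What is left to ask is how high the barrier stands.

Each number in a solvent rests on single points at the gas-phase geometries, in electronic energy at B3LYP-D3(BJ)/def2-SVP, and is set against the gas phase; the barrier is counted from the complex of the two partners; up to 0.5 kcal/mol counts as about the same. The calculation finds a barrier of 16.0 kcal/mol in the gas phase. Acetonitrile raises the barrier by 0.3 kcal/mol in the conductor-like model and raises it by 0.3 kcal/mol in SMD: both count as about the same as in the gas phase. Toluene raises the barrier by 0.1 kcal/mol in the conductor-like model and raises it by 0.6 kcal/mol in SMD: the first counts as about the same as in the gas phase. Between the two solvents in the conductor-like model the barrier differs by 0.2 kcal/mol, which counts as about the same. Charges are IAO charges. The labelled atoms are C5, N6 and O8 of the nitrile oxide and C2 and C7 of the alkyne; at them C5-C2 and O8-C7 form, and C5-N6 and C2-C7 give up their triple bonds. At the transition state the labelled atoms bear 0.12 e less charge, signs aside, than at the reactant end of the path. In every 100 steps computed alike whose labelled atoms bear over 0.10 e less charge, signs aside, at the transition state, acetonitrile in the conductor-like model lowers the barrier in 31, raises it in 32 and leaves it about the same in 37: this step belongs to the 37 with about the same barrier; in SMD acetonitrile leaves this step's barrier about the same.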